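You start from the groups, so look at `COC[n:3]1[n:7][c:4](-c2ccccc2)[o:2][c:6]1=O`: N3 carries a methoxymethyl group through its methylene carbon, C4 carries a phenyl group, and C6 carries a carbonyl oxygen outside the ring. The whole step as drawn is `COC[n:3]1[n:7][c:4](-c2ccccc2)[o:2][c:6]1=O>>COC[N-:3][N+:7]#[C:4]c1ccccc1.O=[C:6]=[O:2]`. As drawn, from left to right, this step is a loss of carbon dioxide from a 1,3,4-oxadiazol-2(3H)-one to a nitrile imine.

What does the ring look like? It has five atoms, in the order N3, N7, C4, O2, C6, and it closes from C6 back to N3. N3 and N7 are neighbours, O2 stands between C4 and C6, and the drawing has a double bond between C4 and N7. The reactant carries no formal charges.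

Which bonds must go? Two of them: C4-O2 breaks and N3-C6 breaks. Those cuts open the ring at two places and leave two fragments, one molecule in and two out. One fragment holds C6, O2 and the carbonyl oxygen; the other holds N3, N7 and C4 with their groups.

What is new in each fragment? In `O=[C:6]=[O:2]`, C6-O2 rises to a double bond, and C6 now bears two doubly bonded oxygens. In `COC[N-:3][N+:7]#[C:4]c1ccccc1`, C4-N7 is drawn as a triple bond, and C4 bears the phenyl group on its other side. N7 now bears a formal positive charge, N3 bears a formal negative charge beside its methoxymethyl group, and the two nitrogens stay joined. The phenyl ring is the one ring left in the drawing.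

Counted from the reactant at its lowest located minimum: electronic energies, gas phase, geometries from B3LYP-D3(BJ)/def2-SVP throughout. The barrier of this step: 52.2 kcal/mol at B3LYP-D3(BJ)/def2-SVP; 57.8 kcal/mol at ωB97M-V/def2-TZVP; the move, +5.6 kcal/mol. The 82 steps of its class computed alike show +5.6 kcal/mol in the median for that change, eight of ten between +5.0 kcal/mol and +6.7 kcal/mol: this step lies inside that span. For a next step of this class computed alike: add the class's median to the barrier at B3LYP-D3(BJ)/def2-SVP and allow for 1.1 kcal/mol: in eight of ten or more of these steps the sum lay that near the barrier at ωB97M-V/def2-TZVP. For this step the sum is 57.8 kcal/mol and the barrier at ωB97M-V/def2-TZVP 57.8 kcal/mol: 0.0 kcal/mol apart, within the allowance; without the median added the miss is 5.6 kcal/mol; this step is itself among the 82 steps counted.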